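`CC(=O)OC[C:1](=[O:6])[CH:5]=[C:9]=[O:10].[CH:7]#[CH:3]>>CC(=O)OC[c:1]1[o:6][cH:7][cH:3][c:9](=[O:10])[cH:5]1`

`COc1cccc([C:1](=[O:6])[CH:5]=[C:9]=[O:10])c1.[CH:7]#[CH:3]>>COc1cccc(-[c:1]2[o:6][cH:7][cH:3][c:9](=[O:10])[cH:5]2)c1`

One class holds both reactions shown: taken from left to right as drawn, either one is a [4+2] cycloaddition of an alpha-oxoketene with an alkyne to a 4H-pyran-4-one.

The acetoxymethyl member and the 3-methoxyphenyl member share the same reacting atoms and the same partner, the alkyne with its carbons C7 and C3. On the left-hand side of each stand two separate molecules: that alkyne and an alpha-oxoketene. In the alpha-oxoketene, the ketone carbon C1 bears the oxygen O6 and is joined through C5 to the ketene carbon C9, which carries O10. On the right-hand side of each stands one molecule, with one six-membered ring of five carbons and one oxygen.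

The right-hand side has two bonds that the left-hand side lacks: O6-C7, from the former ketone oxygen to one alkyne carbon, and C9-C3, from the former ketene carbon to the other. No connection between two atoms is gone; the changes among the existing bonds are changes of order. O6-C1 drops to a single bond, and so does C5-C9. C1-C5 rises to a double bond. C7-C3, a triple bond on the left, is a double bond on the right.

The one group changed is the group on C1: acetoxymethyl in the acetoxymethyl member, 3-methoxyphenyl in the 3-methoxyphenyl member. On both sides it sits directly on C1, an atom whose bonds change. On the left-hand side C1 is the ketone carbon, and on the right-hand side it is the ring carbon between O6 and C5.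

Lower means further towards the negative; at 1.0 kcal/mol or less apart, two reaction energies are too close to call; neither the kind of energy nor the medium changes: each number is an electronic reaction energy in the gas phase; right-hand side less left-hand side, taken between the separate, relaxed molecules of the two sides: that is either member's reaction energy; the same structures, those optimised at B3LYP-D3(BJ)/def2-SVP, are used at both levels.

Taken at B3LYP/def2-SVP, the reaction energy is -57.5 kcal/mol in the acetoxymethyl member's case and -59.0 kcal/mol in the 3-methoxyphenyl member's, so that the 3-methoxyphenyl member lies 1.5 kcal/mol lower.

At B3LYP-D3(BJ)/def2-SVP the reaction energy of the acetoxymethyl member is -61.4 kcal/mol and that of the 3-methoxyphenyl member -63.9 kcal/mol; the difference comes to 2.5 kcal/mol, and the lower value belongs to the 3-methoxyphenyl member.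

Subtracting the acetoxymethyl member's reaction energy from the 3-methoxyphenyl member's gives the energy of a formal exchange: the 3-methoxyphenyl member's reaction forwards, the acetoxymethyl member's backwards.

From B3LYP/def2-SVP to B3LYP-D3(BJ)/def2-SVP, -3.9 kcal/mol is the shift of the acetoxymethyl member's reaction energy and -4.9 kcal/mol that of the 3-methoxyphenyl member's; the difference reads -1.5 kcal/mol at B3LYP/def2-SVP and -2.5 kcal/mol at B3LYP-D3(BJ)/def2-SVP and so changes by 1.0 kcal/mol.

For this class the count runs over 335 pairs, which draw on 231 reactions: by size, reaction energies shift by 6.0 kcal/mol in the median and differences change by 0.3 kcal/mol; eight in ten differences change by no more than 0.9 kcal/mol; of 229 pairs with a lower member at B3LYP/def2-SVP, that member is still the lower at B3LYP-D3(BJ)/def2-SVP in 213, the other one in none, and the call is too close in 16; this pair is one of the pairs counted for the class.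

If a pair is a new one of this class, estimate the difference at B3LYP-D3(BJ)/def2-SVP by the one at B3LYP/def2-SVP; eight times out of ten the two lie within 0.9 kcal/mol; of the 229 ranked pairs the ranking survives in 213; a difference changes by 0.3 kcal/mol in the median, a reaction energy on its own shifts by 6.0 kcal/mol: at least twice as much; agreement between the two settings is counted; the accuracy of either level is a separate matter.

In this pair the difference changes by 1.0 kcal/mol, outside the rule's 0.9 kcal/mol; at B3LYP/def2-SVP as at B3LYP-D3(BJ)/def2-SVP, the lower reaction energy belongs to the 3-methoxyphenyl member.

How often such an estimate holds was counted on some computed cases of the class; for further cases it may hold less often.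

On the same geometries the more reliable ωB97M-V/def2-TZVP gives reaction energies of -56.4 kcal/mol for the acetoxymethyl member and -56.5 kcal/mol for the 3-methoxyphenyl member. By those values the two reaction energies are too close to rank.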